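The forecaster began with one drawing: `O=[N+]([O-])c1ccc([C@@H:6]([CH:9]=[CH2:3])[S:8][C:1]#[N:2])cc1>>O=[N+]([O-])c1ccc(/[CH:6]=[CH:9]/[CH2:3][N:2]=[C:1]=[S:8])cc1`. The forecaster thought at once of a cyclic array of six atoms, S8, C1, N2, C3, C9 and C6, in which all the bond changes would run in a single movement. As drawn, from left to right, this step is a [3,3]-sigmatropic rearrangement of an allylic cyanate or thiocyanate to an isocyanate or isothiocyanate.

The drawing itself can be read without any calculation. On the left, C6 carries the aryl ring with its nitro group in the para position, a vinyl group made of C9 and C3, and S8. S8 is bonded to C1, and C1 is triple-bonded to N2. On the right, N2-C3 forms and S8-C6 breaks, while C9-C3 drops to a single bond, C6-C9 rises to a double bond, C1-S8 rises to a double bond and N2-C1 drops to a double bond.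

The forecaster expected some polarity at the transition state, with cationic character gathering on the allylic fragment and C6 the centre most affected. It reasoned that the benzylic position should help such a centre and that the nitro group should partly cancel the help. The forecaster concluded that this balance would fix the height of the barrier. It argued that the step should release energy because the new double bond at C6-C9 would be conjugated with the ring. The forecaster judged that both bonds should be partly changed at a central transition state. It expected S8-C6 to be the longer of the two at that point because sulfur would start from a longer, weaker bond to carbon. It guessed a value for each of the two distances.

What has to be established before any comparison? A saddle point must exist, and the calculation locates one with a single imaginary frequency of 213i cm-1. Next, how long are the two bonds there? The forming bond is framed by an N2-C3 distance of 1.43 Å at the product end of the path and an N2-C3 distance of 2.25 Å at the transition state. The forecast of 2.25 Å for N2-C3 came out exactly right, which counts as a hit. For the breaking bond the path offers an S8-C6 distance of 1.90 Å at the reactant end of the path and an S8-C6 distance of 2.64 Å at the transition state. The forecast of 2.55 Å for S8-C6 came out 0.09 Å too short, which counts as a hit.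

What does the passage cost, and which yardstick applies? Here unless something else is named, an energy here is an electronic energy at ωB97M-V/def2-TZVP on geometries from B3LYP-D3(BJ)/def2-SVP in the gas phase and a barrier is counted from the reactant at its lowest located minimum. One set of structures, the saddle point and the minima on both sides as optimised at B3LYP-D3(BJ)/def2-SVP, gives a barrier in electronic energy above the reactant at its lowest located minimum in the gas phase of 12.3 kcal/mol at B3LYP-D3(BJ)/def2-SVP, 12.9 kcal/mol at B3LYP-D3(BJ)/def2-TZVP, 21.2 kcal/mol at M06-2X/def2-TZVP, 16.5 kcal/mol at PBE0-D3(BJ)/def2-TZVP and 22.4 kcal/mol at ωB97M-V/def2-TZVP. The blind forecast of 24.0 kcal/mol for the barrier in electronic energy above the reactant at its lowest located minimum at ωB97M-V/def2-TZVP//B3LYP-D3(BJ)/def2-SVP in the gas phase came out 1.6 kcal/mol too high, which counts as a hit. Does the step pay that back? It comes with a reaction energy of -8.9 kcal/mol in electronic energy between the reactant and the product, each at its lowest located minimum at ωB97M-V/def2-TZVP//B3LYP-D3(BJ)/def2-SVP in the gas phase.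

How far has each bond come at the saddle point? A definition is needed before that can be answered: by bond order is meant the Wiberg bond order in the IAO basis, by charge the IAO charge, at B3LYP-D3(BJ)/def2-SVP. The optimised structure has a bond order of 0.24 for N2-C3 at the transition state and a bond order of 0.29 for S8-C6. Among the bonds that shift order, it shows a bond order of 1.49 for C1-S8 and a bond order of 1.42 for C6-C9. Beside them stand a bond order of 2.43 for N2-C1 and a bond order of 1.51 for C9-C3. Counted against the ends of the path, N2-C3 stands at 24% of its change in bond order, and S8-C6 stands at 67% of its change in bond order. The two forming and breaking bonds have made 46% of their change in bond order on average, and the structure has a synchronicity of 0.53 at the transition state. Does the motion across the saddle point share out the same way? Of the stretching of the two forming and breaking bonds in the imaginary mode, N2-C3 makes up 76%, and of the stretching of the two forming and breaking bonds in the imaginary mode, S8-C6 makes up 24%. Along the path S8-C6 changes before N2-C3, and along the path the bonds change in one stage. As to the look of the saddle point, the blind forecast that the transition state would be central holds: the saddle point is central.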